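What does the top of the barrier look like in this step?

Let me answer with a sharper question: when the system stands at the transition state, how far apart are the two atoms that have to join? We start from the drawing, `CC/[C:6]([CH-:4][N+:7]#[C:1]c1ccccc1)=[N:9]\C>>CC[c:6]1[cH:4][n:7][c:1](-c2ccccc2)[n:9]1C`. As drawn, from left to right, this step is a ring closure of a C-imidoyl nitrile ylide to an imidazole.

Take the left side atom by atom. C1 carries the phenyl group and is triply bonded to N7, which bears the formal positive charge. N7 is joined to C4, the carbon with one hydrogen and the formal negative charge. C4 is joined to C6, which carries the ethyl group and is double bonded to N9, and N9 carries the methyl group. Now look at the right side. C1-N9 forms, and that is the one new bond in the drawing. The product has a five-membered ring of three carbons and two nitrogens, and the formal charges are gone. Along the way C4-C6 gains double-bond character and C6-N9 drops to a single bond. C1-N7 starts out triple and ends up inside the ring.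

That leaves several questions open. How much of all this has happened at the saddle point? What do the two joining atoms do with their charge? How high is the climb, and where does the step end?

Take the geometry and the bonding. Bond orders are Wiberg bond orders in the IAO basis and charges are IAO charges, at B3LYP-D3(BJ)/def2-SVP. The optimised saddle point has a C1-N9 distance of 2.73 Å at the transition state, and the path ends with a C1-N9 distance of 1.39 Å at the product end of the path. The new bond carries a C1-N9 bond order of 0.13 at the transition state, and C1-N9 has covered 5% of the way to its product bond order. Along the backbone the same structure has a C4-C6 bond order of 1.17, a C1-N7 bond order of 2.20 and a C6-N9 bond order of 1.69. This is an early transition state.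

What about charge on the two atoms that are meeting? The calculation places 0.03 e on C1 at the reactant end of the path and 0.18 e on C1 at the transition state. At the other end of the forming bond it places -0.33 e on N9 at the reactant end of the path and -0.36 e on N9 at the transition state.

Now for the height of the climb. Unless something else is named, barriers are counted from the reactant at its lowest located minimum and given in free energy (harmonic, 1 M), in the gas phase, at ωB97M-V/def2-TZVP//B3LYP-D3(BJ)/def2-SVP. The calculation gives a 3.6 kcal/mol barrier at ωB97M-V/def2-TZVP//B3LYP-D3(BJ)/def2-SVP in the gas phase, in free energy (harmonic, 1 M), above the reactant at its lowest located minimum.

What does a polar continuum do to that climb? With acetonitrile as the model, the barrier, counted from the reactant at its lowest located minimum, rises by 1.9 kcal/mol on the way from the gas phase into the SMD (solvation model based on density) continuum model of acetonitrile, at B3LYP-D3(BJ)/def2-SVP, in electronic energy.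

And where does the step end? The ring closure finishes with a -61.0 kcal/mol reaction energy at ωB97M-V/def2-TZVP//B3LYP-D3(BJ)/def2-SVP in the gas phase, in free energy (harmonic, 1 M), between the reactant and the product, each at its lowest located minimum.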